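`N/[CH:2]=[CH:4]\C[CH3:8].[O:7]=[CH2:3]`

At the saddle point the reacting atoms C2, C3, O7, H8, C8 and C4 form a ring of six atoms, and every bond that changes lies in that ring. The two starting molecules are the enamine `N/[CH:2]=[CH:4]\C[CH3:8]` and formaldehyde `[O:7]=[CH2:3]`. In the enamine, C2 carries the amino group and is doubly bonded to C4; a methylene group links C4 to the terminal carbon C8, which holds H8. The product `N[CH:2]([CH2:3][OH:7])[CH:4]1C[CH2:8]1` shows what has to happen. C2-C3 forms and joins the two molecules. H8 leaves its carbon, so C8-H8 breaks, and O7-H8 forms to give the hydroxyl group. C4-C8 forms and closes a cyclopropane, a ring of three carbon atoms as drawn. C2-C4 drops to a single bond, and C3-O7 drops to a single bond as well. Three bonds form and one breaks in a single step.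

How high is the barrier to such a reorganisation, and how does the number depend on the level at which it is evaluated? An energy needs its convention: the level is B3LYP-D3(BJ)/def2-SVP in the gas phase and the energies are given in electronic energy, unless something else is named; a barrier is counted from the separated molecules. The saddle point and the minima on both sides were optimised at this level, and every other level is a single point on those structures. On its own geometries the calculation gives a barrier in electronic energy above the separated molecules at B3LYP-D3(BJ)/def2-SVP in the gas phase that comes to 48.1 kcal/mol. What does the dispersion term contribute to this value? With the term left out, the result is a barrier in electronic energy above the separated molecules at B3LYP/def2-SVP//B3LYP-D3(BJ)/def2-SVP in the gas phase that comes to 53.6 kcal/mol; at B3LYP-D3(BJ)/def2-SVP, in electronic energy, the D3(BJ) dispersion term lowers the barrier, counted from the separated molecules, by 5.6 kcal/mol. What do the two levels with another functional and another basis set give? One of them yields a barrier in electronic energy above the separated molecules at M06-2X/def2-TZVP//B3LYP-D3(BJ)/def2-SVP in the gas phase that comes to 52.5 kcal/mol. As for the difference, set against B3LYP-D3(BJ)/def2-SVP, M06-2X/def2-TZVP//B3LYP-D3(BJ)/def2-SVP raises the barrier, counted from the separated molecules, by 4.4 kcal/mol, both in electronic energy in the gas phase. The remaining level returns a barrier in electronic energy above the separated molecules at ωB97M-V/def2-TZVP//B3LYP-D3(BJ)/def2-SVP in the gas phase that comes to 53.1 kcal/mol. Set against B3LYP-D3(BJ)/def2-SVP, ωB97M-V/def2-TZVP//B3LYP-D3(BJ)/def2-SVP raises the barrier, counted from the separated molecules, by 5.0 kcal/mol, both in electronic energy in the gas phase.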